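`C1C[N+:5]([O-:8])=[CH:1]C1.C/[CH:7]=[CH:2]/CO>>C[C@H:7]1[O:8][N:5]2CCC[C@H:1]2[C@@H:2]1CO`

`C1C[N+:5]([O-:8])=[CH:1]C1.C/[CH:7]=[CH:2]/C(F)(F)F>>C[C@@H:7]1[O:8][N:5]2CCC[C@@H:1]2[C@H:2]1C(F)(F)F`

Each of the two reactions drawn here, read from left to right, is a 1,3-dipolar cycloaddition of a nitrone to an alkene.

In the hydroxymethyl member and the trifluoromethyl member alike, the same molecule acts as the dipole: the cyclic nitrone, a five-membered ring of N5, C1 and three methylene carbons. N5 carries a formal positive charge, O8, bonded to N5, carries a formal negative charge, and C1 is joined to N5 by a double bond. Its partner in each case is an alkene with the double bond C2-C7, and C7 bears a methyl group in both. The new bonds are also common to both reactions: C1-C2 forms between the carbon end of the nitrone and one alkene carbon, and O8-C7 forms between the oxygen end and the other alkene carbon. C1-N5 drops to a single bond, C2-C7 drops to a single bond, and no bond breaks. The one group that is changed stands on C2, an atom that gains a bond: the hydroxymethyl member has a hydroxymethyl group there, the trifluoromethyl member a trifluoromethyl group. In each product O8, N5, C1, C2 and C7 make up a new five-membered ring, an isoxazolidine, which shares the C1-N5 bond with the original ring.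

No structure is optimised anew for either level: the geometries are those of B3LYP-D3(BJ)/def2-SVP; the barriers are given in electronic energy, in the gas phase; gaps of 1.0 kcal/mol or less are left uncalled; for either member a barrier is the height above the separated molecules. The barriers at B3LYP-D3(BJ)/def2-SVP are 8.7 kcal/mol for the hydroxymethyl member and 4.5 kcal/mol for the trifluoromethyl member: the two lie 4.2 kcal/mol apart, and the trifluoromethyl member has the lower barrier. The hydroxymethyl member comes to a barrier of 14.7 kcal/mol at B3LYP-D3(BJ)/def2-TZVP, the trifluoromethyl member to one of 11.4 kcal/mol; between the two lies a gap of 3.3 kcal/mol, the trifluoromethyl member being the lower. Set against B3LYP-D3(BJ)/def2-SVP, B3LYP-D3(BJ)/def2-TZVP moves the hydroxymethyl member's barrier by +6.0 kcal/mol and the trifluoromethyl member's by +6.9 kcal/mol; the gap between the two, counted as the trifluoromethyl member's barrier less the hydroxymethyl member's, changes from -4.2 kcal/mol to -3.3 kcal/mol, by 0.9 kcal/mol. For the 211 pairs counted in this class, which 286 reactions make up, barriers move by 5.3 kcal/mol in the median, gaps by 0.4 kcal/mol, each taken without its sign; in eight of ten pairs the gap moves by 1.0 kcal/mol at most; of the 136 pairs whose gap is called at B3LYP-D3(BJ)/def2-SVP, the order at B3LYP-D3(BJ)/def2-TZVP is the same in 117, the reverse in 2 and too close to call in 17; this pair is among those counted. If a further pair of this class is in question, take the gap at B3LYP-D3(BJ)/def2-SVP as the estimate of the gap at B3LYP-D3(BJ)/def2-TZVP, usually to within 1.0 kcal/mol; the barriers themselves move at least twice as far: 5.3 kcal/mol in the median against 0.4 kcal/mol; these numbers are on the change of level alone, not on how true either level is. Worked on this pair: a move of 0.9 kcal/mol, within the allowance of 1.0 kcal/mol; the pair's order holds: the trifluoromethyl member has the lower barrier at B3LYP-D3(BJ)/def2-SVP and at B3LYP-D3(BJ)/def2-TZVP.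

How often such an estimate holds was counted on some computed cases of the class; for further cases it may hold less often.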